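Which bonds have to be made and broken, label by label, in `FC(F)(F)[C:1]([CH:5]=[CH2:6])=[O:3].C1CO[CH:9]=[CH:7]C1>>FC(F)(F)[C:1]1=[CH:5][CH2:6][C@H:9]2OCCC[C@H:7]2[O:3]1`? As drawn, from left to right, this step is a hetero-Diels-Alder reaction of a heterodiene with an alkene. Two bonds form, C6-C9 and O3-C7, and no bond breaks outright. The other four changes are changes of order: C1-O3 drops to a single bond, C6-C5 drops to a single bond, C9-C7 drops to a single bond, and C5-C1 rises to a double bond.

Now the partners. The heterodiene is the open chain O3, C1, C5, C6 of a ketone. O3 is the carbonyl oxygen and C1 the carbonyl carbon. C1 also carries the trifluoromethyl group and is joined to C5. C5 bears one hydrogen, and C6 is the methylene end, with two hydrogens. The alkene sits in a six-membered ring made of one oxygen, three methylene carbons, and C9 and C7, which share the double bond. C9 is joined to the ring oxygen and bears one hydrogen. C7 bears one hydrogen and is joined to a ring methylene carbon. So the partners meet this way round: C6, the methylene end, bonds to C9, the carbon on the ring oxygen, and O3 bonds to C7.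

New in the product is a six-membered ring of O3, C1, C5, C6, C9 and C7, fused to the old ring along C9-C7. C1 now bears the trifluoromethyl group, O3 and the double bond to C5. C9 and C7 are stereocentres, each with one hydrogen.

Barriers from the separated molecules, in electronic energy, in the gas phase, on geometries optimised at B3LYP-D3(BJ)/def2-SVP. This step's barrier reads 16.4 kcal/mol at B3LYP-D3(BJ)/def2-SVP and 20.4 kcal/mol at B3LYP-D3(BJ)/def2-TZVP, a move by +4.0 kcal/mol. Of its class 153 steps are computed alike: for them that move has a median of +3.8 kcal/mol, and eight of ten lie between +3.0 kcal/mol and +4.5 kcal/mol: this step lies inside that span. What to allow for on a next step of this class computed alike: 0.8 kcal/mol around the barrier at B3LYP-D3(BJ)/def2-SVP with the class's median added, as in eight of ten or more of these steps. On this step itself 16.4 kcal/mol with the median added gives 20.2 kcal/mol, 0.2 kcal/mol from the 20.4 kcal/mol at B3LYP-D3(BJ)/def2-TZVP: within that allowance.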